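A: On seeing `O=C1[C@H]2O[C@H]2C(=O)C(NC(=O)/[CH:7]=[CH:3]/C=C/CC(C)C)=C1.[CH:1]1[CH:8]=[CH:2]C[CH:4]=1.c1ccc(Nc2c(c(c2=O)=O)Nc2ccccc2)cc1>>CC(C)C/C=C/[C@H:3]1[C@@H:2]2[CH:8]=[CH:1][C@@H:4](C2)[C@@H:7]1C(=O)NC1=CC(=O)[C@@H]2[C@@H](O2)C1=O.c1ccccc1Nc1c(c(=O)c1Nc1ccccc1)=O` the forecaster thought that the acyl group on C7 would activate the C3-C7 double bond toward the electron-rich cyclopentadiene.

B: What did it have to go on?

A: The forecaster was given the structures, the changing bonds, the method and what was asked, but no number.

B: Did it give that acyl group any help?

A: The forecaster reasoned that the electron-poor enedione-epoxide ring on the amide nitrogen would strengthen the activation. It also expected the diphenylsquaramide to bind the amide carbonyl oxygen and make the acyl group a stronger acceptor.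

B: Where should the two new bonds stand at the transition state?

A: The forecaster argued that the largest orbital coefficient of the acceptor should lie at C3. It reasoned that negative charge flowing from the diene should settle on C7 and the carbonyl. C3-C2 should therefore be shorter than C7-C4 at the transition state.

B: Anything against that?

A: The forecaster thought that the alkenyl substituent on C3 would temper the difference. It expected only a moderate gap between the two lengths.

B: And the barrier?

A: The forecaster assumed that simple acrylic partners with cyclopentadiene would give a reference value. It reasoned that the substituent on C3 and the lost conjugation should push the barrier up. It expected the squaramide to pull it down by a comparable amount, and it concluded that the effects would roughly cancel.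

B: Now the calculation. What is the step?

A: The drawing shows a Diels-Alder reaction of an unsaturated carbonyl compound with a squaramide beside it. The origin of both energies and geometries is OrbMol v2, a neural network potential. The potential was trained to match ωB97M-V/def2-TZVPD. Geometries and energies both include a correction from a small network taught on similar steps at the potential's target DFT level. For the energies, gas-phase electronic energy is meant, measured from the minimum at the start of the path; in that minimum the molecules form a single complex.

B: How high is the climb?

A: The calculation arrives at a barrier of 22.3 kcal/mol. The blind forecast of 15.0 kcal/mol for the barrier turned out 7.3 kcal/mol too low. The barrier starts from one arrangement and conformer of the partners, and a lower one may exist.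

B: And the overall energy?

A: Set beside it stands a -14.8 kcal/mol reaction energy from start to end of the path, where the products remain together as one complex.

B: How far have the bonds changed at the transition state?

A: GFN2-xTB supplied the Wiberg bond orders. The two new contacts appear as C3-C2 with a bond order of 0.41 at the saddle point and C7-C4 with a bond order of 0.25.

B: And the double bonds of the reactants?

A: The substrate side shows C3-C7 with a bond order of 1.36 at the saddle point. The cyclopentadiene side shows C2-C8 with a bond order of 1.40, C8-C1 with a bond order of 1.41 and C1-C4 with a bond order of 1.48.

B: What do the new bonds look like in the product?

A: The product holds C3-C2 at 1.57 Å at the product end and C7-C4 at 1.57 Å at the product end.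

B: Now the lengths at the saddle point, one bond at a time.

A: The saddle point has C3-C2 of length 2.06 Å at the saddle point. The forecast of 2.15 Å for C3-C2 ended up 0.09 Å too long.

B: And the other one?

A: The partner bond appears as C7-C4 at 2.31 Å at the saddle point. The guess of 2.50 Å for C7-C4 proved 0.19 Å too long. A hydrogen bond that is not drawn joins a hydrogen on nitrogen of the diphenylsquaramide to a carbonyl oxygen (two bonds from C7) at all three points. A hydrogen bond that is not drawn joins another hydrogen on nitrogen of the diphenylsquaramide to a carbonyl oxygen (two bonds from C7) at all three points. The carbonyl group on the alkene lies under the diene (endo), and the other approach is not told here.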